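`N#C[C:3]1=[C:8](c2ccccc2F)[C@H:9]2O[C@@H:1]1[CH:7]=[CH:2]2>>N#C[c:3]1[c:8](-c2ccccc2F)[cH:9]o[cH:1]1.[CH:2]#[CH:7]`

`N#C[C:3]1=[C:8]([N+](=O)[O-])[C@H:9]2O[C@@H:1]1[CH:7]=[CH:2]2>>N#C[c:3]1[c:8]([N+](=O)[O-])[cH:9]o[cH:1]1.[CH:2]#[CH:7]`

One class holds both reactions shown: taken from left to right as drawn, either one is a retro-Diels-Alder loss of an alkyne from a 7-oxanorbornadiene to a furan.

One group is swapped between these two drawings and nothing else: the 2-fluorophenyl member has a 2-fluorophenyl ring where the nitro member has a nitro group. On the left-hand side of each reaction stands a single bridged bicycle. Its bridgehead carbons, C1 and C9, are joined by three bridges: a ring oxygen; the pair C3 and C8, double-bonded to each other, with a cyano group on C3; and the pair C7 and C2, also double-bonded to each other. On the right-hand side stand two molecules: a furan that carries both substituents, and acetylene, built from C2 and C7. In both members C9-C2 breaks and C1-C7 breaks. No new pair of atoms becomes bonded. C7-C2 rises to a triple bond. The furan ring is made up of the oxygen, C1, C3, C8 and C9; in it, C9-C8 rises to a double bond, C3-C1 rises to a double bond, and C8-C3 drops to a single bond. The changed group is bonded to C8 on both sides, through a ring carbon in the 2-fluorophenyl member and through nitrogen in the nitro member. C8 is an end of neither breaking bond, but it stands directly next to C9, which is an end of one.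

What is compared throughout is the electronic reaction energy at B3LYP-D3(BJ)/def2-SVP; in the solvent model no structure is relaxed again: reactants and products stand as optimised in the gas phase; lower means more negative or less positive, and a lower member is named only where the two differ by more than 1.0 kcal/mol; both reaction energies are defined alike: the difference between the separate, relaxed molecules of the two sides, with the left-hand side subtracted. In the gas phase, 19.4 kcal/mol is computed as the reaction energy of the 2-fluorophenyl member, 16.8 kcal/mol as that of the nitro member; the two differ by 2.6 kcal/mol, with the nitro member the lower. In a conductor-like polarizable continuum model of acetonitrile the 2-fluorophenyl member shows a reaction energy of 18.2 kcal/mol, the nitro member one of 13.8 kcal/mol: a difference of 4.4 kcal/mol, and the nitro member lies lower. The nitro member's reaction energy less the 2-fluorophenyl member's equals the energy of an exchange on paper, in which the nitro member's reaction runs forwards and the 2-fluorophenyl member's backwards. The step from the gas phase to the conductor-like model of acetonitrile changes the reaction energy of the 2-fluorophenyl member by -1.2 kcal/mol and that of the nitro member by -3.0 kcal/mol; the difference reads -2.6 kcal/mol in the gas phase and -4.4 kcal/mol in the conductor-like model of acetonitrile and so changes by 1.8 kcal/mol. The count for this class covers 202 pairs built from 157 reactions: a reaction energy shifts by 1.0 kcal/mol in the median, a difference by 0.4 kcal/mol (sizes only); eight in ten differences change by 0.8 kcal/mol at most; ranking is possible in the gas phase for 108 pairs: in the conductor-like model of acetonitrile the ranking comes out the same in 99, opposite in none, too close to call in 9; the pairs counted for the class include this pair. On a further pair from this class, no correction is applied: the difference in the gas phase is taken over in the conductor-like model of acetonitrile, and eight times out of ten that misses by 0.8 kcal/mol or less; the ranking is kept in 99 of 108 ranked pairs; one reaction energy alone shifts by 1.0 kcal/mol in the median, at least double the 0.4 kcal/mol of a difference; the accuracy of the continuum model is not what these counts test. For this pair the rule is off by 1.8 kcal/mol, a miss outside the 0.8 kcal/mol that covers eight pairs in ten; and the nitro member keeps the lower reaction energy from the gas phase to the conductor-like model of acetonitrile.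

How often such an estimate holds was counted on some computed cases of the class; for further cases it may hold less often.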